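This case concerns a forecast made from structures alone. A forecaster could see the two molecules, the bonds that change, the level and the medium, and could see no number of the calculation: no energy, no length, no bond order. The drawing is this: `CO[c:9]1[cH:7][cH:1]o[cH:2]1.CCC[CH:5]=[O:4]>>CCC[C@@H:5]1[C@H:2]2O[C@H:1]([CH:7]=[C:9]2OC)[O:4]1`. As drawn, from left to right, this step is a hetero-Diels-Alder reaction of a diene with a heterodienophile. Partner A is `CO[c:9]1[cH:7][cH:1]o[cH:2]1`, which bears C1, C2, C7 and C9, and partner B is `CCC[CH:5]=[O:4]`, which bears O4 and C5.

The structures can be read in plain terms. The ring of partner A runs from C1 through C7, C9 and C2 and closes through the ring oxygen, and the methoxy group stands on C9. Partner B carries its propyl chain on C5, and C5 is doubly bonded to O4. Two bonds form: C2-C5 and C1-O4. C9-C7 rises to a double bond, C2-C9 and C7-C1 each drop to a single bond, and C5-O4 drops to a single bond. C1 and C2 both stay bonded to the ring oxygen, so that oxygen becomes a bridge in the product.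

From this drawing the forecaster reasoned that the methoxy group on C9 would raise the electron density at C2. It reasoned that C2 should then be the nucleophilic end of the diene, with the electrophilic carbonyl carbon C5 as its natural partner. The forecaster expected C1-O4 to be clearly longer than C2-C5 at the transition state, since oxygen should be a poorer acceptor end than the carbonyl carbon. On the energy, the forecaster argued that the furan ring would have to give up the stabilisation of its ring, and that an unactivated aliphatic aldehyde should be a weak partner. It thought the methoxy group should lower the barrier relative to plain furan, though not dramatically. The forecaster judged the product to be mildly favourable at best, and it concluded that the transition state should sit at a central position on the path.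

The calculation can now be taken item by item, beginning with the carbon-carbon contact. The path ends with C2-C5 measuring 1.57 Å at the product end of the path, and the saddle point has C2-C5 measuring 1.88 Å at the transition state. The forecast of 2.05 Å for C2-C5 turned out 0.17 Å too long. The contact between carbon and oxygen comes next: the path ends with C1-O4 measuring 1.45 Å at the product end of the path, and the saddle point has C1-O4 measuring 2.04 Å at the transition state. The forecast of 2.45 Å for C1-O4 turned out 0.41 Å too long.

Distances give the geometry, and the electrons are a separate matter. The charges are IAO charges and the bond orders are of Wiberg's kind, in the IAO basis, at B3LYP-D3(BJ)/def2-SVP. Across the two forming bonds, the bond order of C1-O4 at the transition state, 0.35, is smaller than that of C2-C5, 0.59. C2-C5 has covered 62% of the way to its product bond order at the transition state, and C1-O4 has covered 38% of the way to its product bond order. Within partner A the saddle point has C9-C7 with a bond order of 1.48, C2-C9 with a bond order of 1.15 and C7-C1 with a bond order of 1.28, and within partner B it has C5-O4 with a bond order of 1.35. The two forming bonds have made 50% of their change in bond order on average, and the structure carries a synchronicity of 0.75 at the transition state. The path runs in one stage. The blind forecast that the transition state would be central holds: the saddle point is central.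

Electrons also pass between the two molecules on the way to this point. Partner A has given up 0.30 e of charge at the transition state, and partner B has taken up 0.30 e of charge at the transition state. The frontier orbitals concerned are the HOMO of partner A at -5.8 eV at B3LYP-D3(BJ)/def2-SVP and the LUMO of partner B at -0.7 eV at B3LYP-D3(BJ)/def2-SVP. The gap from the HOMO of partner B to the LUMO of partner A at B3LYP-D3(BJ)/def2-SVP, 7.2 eV, is larger than the gap from the HOMO of partner A to the LUMO of partner B at B3LYP-D3(BJ)/def2-SVP, 5.0 eV.

The energies remain. The setting, unless another is named: electronic energy, B3LYP-D3(BJ)/def2-TZVP//B3LYP-D3(BJ)/def2-SVP, the gas phase, with a barrier measured from the separated molecules. For the step as a whole the calculation has a reaction energy of 4.6 kcal/mol between the separate, relaxed molecules of the two sides, in electronic energy at B3LYP-D3(BJ)/def2-TZVP//B3LYP-D3(BJ)/def2-SVP in the gas phase. At the saddle point the climb divides into its parts: the 27.6 kcal/mol of electronic energy to distort partner A, the 21.2 kcal/mol of electronic energy to distort partner B and the electronic interaction energy of -29.9 kcal/mol between them add up to the barrier of 18.9 kcal/mol in electronic energy above the separated molecules at B3LYP-D3(BJ)/def2-SVP in the gas phase. The climb from the two molecules to the saddle point comes out as a barrier of 22.2 kcal/mol above the separated molecules, in electronic energy at B3LYP-D3(BJ)/def2-TZVP//B3LYP-D3(BJ)/def2-SVP in the gas phase. The blind forecast of 27.0 kcal/mol for the barrier in electronic energy above the separated molecules at B3LYP-D3(BJ)/def2-TZVP//B3LYP-D3(BJ)/def2-SVP in the gas phase turned out 4.8 kcal/mol too high. B3LYP-D3(BJ)/def2-TZVP puts this step's reaction energy too high: on the same geometries ωB97M-V/def2-TZVP gives -4.1 kcal/mol. In electronic energy the step is therefore downhill, not uphill.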